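To the forecaster, the open chain `[CH2:1]=[C:3](C)/[C:6](N)=[CH:7]/O` should behave as a diene that closes on itself when heated. The drawn structures show what has to happen. C7, the carbon that carries the hydroxy group, is joined to the methylene carbon C1, so a ring of four carbons closes and the product is `C[C:3]1=[C:6](N)[C@H:7](O)[CH2:1]1`. C7-C1 forms. C6-C7 drops to a single bond, C3-C1 drops to a single bond, and C6-C3 rises to a double bond. The amino group stays on C6 and the methyl group stays on C3.

The forecaster reasoned that the closure would cost energy overall, since a small ring is built and the conjugation of the diene is given up. It reasoned that the transition state should therefore look like the ring and come late on the path. The forecaster thought that the amino and hydroxy groups would help only somewhat, and that the methyl group would be a spectator. The barrier was expected to stay large, because the forecaster held that forcing the two ends toward each other would be the main cost. For the new bond the forecaster expected a distance typical of closures of this kind.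

Now to what the calculation gives, beginning with geometry. At the saddle point the four reacting carbons form the ring, and the calculation finds C7-C1 measuring 2.16 Å at the transition state. The closed ring shows C7-C1 measuring 1.57 Å at the product end of the path. As for the course of the closure, the path runs in one stage.

How far have the bonds changed at that point? A word on the measures: the bond orders are of Wiberg's kind, in the IAO basis and the charges are IAO charges, at B3LYP-D3(BJ)/def2-SVP. The calculation gives a bond order of 0.54 for C7-C1 at the transition state, and C7-C1 has covered 53% of the way to its product bond order. Around the rest of the ring it gives a bond order of 1.24 for C6-C7, a bond order of 1.46 for C6-C3 and a bond order of 1.33 for C3-C1. The charges on the two ends are next. The calculation puts a charge of 0.01 e on C7 at the reactant end of the path and a charge of -0.32 e on C1. At the saddle point it puts a charge of 0.04 e on C7 at the transition state and a charge of -0.31 e on C1.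

Then the energies, with the convention stated once: what follows is electronic energy at ωB97M-V/def2-TZVP on geometries from B3LYP-D3(BJ)/def2-SVP in the gas phase wherever nothing else is named, with each barrier counted from the minimum at the reactant end of the path. For the closure the calculation gives a 32.9 kcal/mol barrier in electronic energy above the minimum at the reactant end of the path at ωB97M-V/def2-TZVP//B3LYP-D3(BJ)/def2-SVP in the gas phase. For the balance between chain and ring it gives a reaction energy of 1.1 kcal/mol in electronic energy between the minima at the two ends of the path at ωB97M-V/def2-TZVP//B3LYP-D3(BJ)/def2-SVP in the gas phase.

That leaves the verdicts, item by item. On the distance: the blind forecast of 2.15 Å for C7-C1 at the transition state came out 0.01 Å too short, which counts as a hit. On the height of the climb: the blind forecast of 38.0 kcal/mol for the barrier in electronic energy above the minimum at the reactant end of the path at ωB97M-V/def2-TZVP//B3LYP-D3(BJ)/def2-SVP in the gas phase came out 5.1 kcal/mol too high. On the place of the saddle point along the path: the blind forecast that the transition state would be late does not hold: this is a central transition state.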